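`N#CC[C:8]#[N+:7][S-:5].C[C:4](C)=[N:3]C1CC1`

The single change between the two reactions is the group on C8: the cyanomethyl member starts from `N#CC[C:8]#[N+:7][S-:5]`, the trifluoromethyl member from `FC(F)(F)[C:8]#[N+:7][S-:5]`. Both meet the same partner, `C[C:4](C)=[N:3]C1CC1`, in which N3 carries the cyclopropyl ring and C4 the two methyl groups. For the cyanomethyl member the reaction as drawn is `N#CC[C:8]#[N+:7][S-:5].C[C:4](C)=[N:3]C1CC1>>C[C:4]1(C)[S:5][N:7]=[C:8](CC#N)[N:3]1C1CC1`; the trifluoromethyl member differs from it in that one group alone. The chain C8, N7, S5 adds across the double bond between N3 and C4. Two bonds form, C8-N3 and S5-C4, N3-C4 drops to a single bond, and C8-N7 drops from a triple to a double bond. The product holds a new five-membered ring.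

The varied group stands directly on C8, an atom that gains a bond. In the cyanomethyl member a methylene carbon lies between C8 and the cyano group; in the trifluoromethyl member the three fluorines sit on the carbon bound to C8. S5, at the other end of the chain, gains the second new bond, with N7 and C8 between it and the varied group. What does this group do to the barrier? Does the bond at C8 respond to the change, the bond at S5, or both?

Unless something else is named, barriers are counted from the separated molecules and given in electronic energy, in the gas phase, at ωB97M-V/def2-TZVP//B3LYP-D3(BJ)/def2-SVP. In the calculation, from the cyanomethyl member to the trifluoromethyl member the barrier in electronic energy above the separated molecules at ωB97M-V/def2-TZVP//B3LYP-D3(BJ)/def2-SVP in the gas phase goes down by 1.8 kcal/mol, from -0.6 kcal/mol to -2.4 kcal/mol. In the calculation behind the geometries, the barrier in electronic energy above the separated molecules at B3LYP-D3(BJ)/def2-SVP in the gas phase for the trifluoromethyl member, -6.7 kcal/mol, is lower than that for the cyanomethyl member, -4.2 kcal/mol.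

Next come the two transition states, taken one bond at a time. The group stands on C8. The bond to ask about next is C8-N3. The bond orders are of Wiberg's kind, in the IAO basis, at B3LYP-D3(BJ)/def2-SVP. The optimised structures have 2.03 Å for C8-N3 and 3.10 Å for S5-C4 at the transition state of the cyanomethyl member, and 2.04 Å for C8-N3 and 3.41 Å for S5-C4 at the transition state of the trifluoromethyl member. For the bond at the varied carbon, the two members are about the same in the C8-N3 distance and the share of its change in bond order that C8-N3 has made, all at the transition state.

The other new bond stands at the opposite end of the chain. How do the two members compare there? S5-C4 at the transition state of the trifluoromethyl member, 3.41 Å, is longer than that bond at the transition state of the cyanomethyl member, 3.10 Å. From the bond orders, the share of its change in bond order that S5-C4 has made at the transition state of the trifluoromethyl member, 6%, is smaller than that at the transition state of the cyanomethyl member, 13%.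

Which of the two new bonds has come further within each member? At the transition state of the cyanomethyl member, C8-N3 is further along than S5-C4, and at the transition state of the trifluoromethyl member, C8-N3 is further along than S5-C4. Where do the two saddle points stand on the path? The transition state is early in both members. And where does the step end? Computed from the two ends of the step, the reaction energy in electronic energy between the separate, relaxed molecules of the two sides at ωB97M-V/def2-TZVP//B3LYP-D3(BJ)/def2-SVP in the gas phase for the cyanomethyl member, -55.3 kcal/mol, and that for the trifluoromethyl member, -55.7 kcal/mol, are about the same.

Which distance at the transition state goes along with the barrier in this pair?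

In this pair the lower barrier in electronic energy above the separated molecules at ωB97M-V/def2-TZVP//B3LYP-D3(BJ)/def2-SVP in the gas phase goes with the longer S5-C4 distance at the transition state.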